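`CC(C)[C:1]#[N+:3][O-:9].CO[C:2]#[CH:4]`

A ring of five atoms, C1, N3, O9, C2 and C4, is where the bonds change in `CC(C)[C:1]#[N+:3][O-:9].CO[C:2]#[CH:4]>>CO[c:2]1[o:9][n:3][c:1](C(C)C)[cH:4]1`. Three of these atoms come from one molecule, a chain in which C1 is triple-bonded to N3 and N3 is single-bonded to O9, with a formal positive charge on N3 and a formal negative charge on O9. An isopropyl group sits on C1, the carbon end of the chain. The other two atoms are the carbons of the triple bond in methoxyethyne: C2 bears the methoxy group through its oxygen, and C4 bears a single hydrogen. Two bonds form: C1-C4 joins the carbon end of the chain to the hydrogen-bearing carbon, and O9-C2 joins the oxygen end to the methoxy-bearing carbon. In the same step, C1-N3 drops to a double bond and C4-C2 drops to a double bond. The product is a neutral ring of five atoms. The formal charges on N3 and O9 are gone; O9 stands between N3 and C2, and C4 is the one ring carbon bearing a hydrogen.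

42 reactions that we have computed ourselves make up a card (a summary in numbers, counted over reactions of one class) of this reaction's class: each is, as drawn, a 1,3-dipolar cycloaddition of a nitrile oxide to an alkyne; they all pair a nitrile oxide with a terminal alkyne; of each the card counts the path that bonds the substituted carbon of the alkyne to the oxygen end of the dipole. A barrier counts from the separated molecules; all energies are electronic, at ωB97M-V/def2-TZVP//B3LYP-D3(BJ)/def2-SVP in the gas phase. Half of the card's barriers lie under 11.2 kcal/mol, half over it; the middle eight tenths reach from 8.6 kcal/mol to 14.7 kcal/mol. The card checks itself: one member is left out and estimated by the median of the rest, and so each in turn; the mean miss is 2.3 kcal/mol, and for 50% of the members the estimate comes within two kcal/mol. The other members' median gives this reaction 11.1 kcal/mol. The calculation on this reaction itself puts the barrier at 13.2 kcal/mol. This barrier lies inside the span in which eight of ten of the card's barriers lie. The estimate stands 2.1 kcal/mol too low, which is about as large as the 2.3 kcal/mol that the card errs by on the mean. At the saddle point, eight of ten of the card's reactions show C1-C4 at 2.10 Å to 2.21 Å; estimate 2.16 Å, calculation 2.17 Å; eight of ten of the card's reactions show O9-C2 at 2.39 Å to 3.02 Å; estimate 2.68 Å, calculation 2.65 Å.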